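What does the step `Br[C:6]#[N+:3][O-:2].C/[CH:9]=[N:5]/C>>C[C@@H:9]1[O:2][N:3]=[C:6](Br)[N:5]1C` do to its atoms and bonds, and how high is its barrier? A bromine atom sits on C6 of `[O-:2][N+:3]#[C:6]Br`, and C6 carries no other group beyond its triple bond to N3. N3 stands between C6 and O2 and bears the positive formal charge, while O2 bears the negative one. In `C/[CH:9]=[N:5]/C` a double bond joins C9 and N5. C9 carries a methyl group and a hydrogen, and N5 carries a methyl group. The two methyl groups are drawn trans across that double bond.

As drawn, from left to right, this step is a 1,3-dipolar cycloaddition of a nitrile oxide to an imine.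

Two bonds form, and each joins an end of the chain C6, N3, O2 to an end of the unit C9, N5. The carbon that carries the bromine meets the nitrogen of the imine: C6-N5 forms. The oxygen meets the carbon of the imine: O2-C9 forms. C6-N3 drops to a double bond, and N5-C9 drops to a single bond. O2-N3 is drawn as a single bond on both sides of the arrow. The bonds to the bromine atom, to the two methyl groups and to the hydrogen on C9 are drawn unchanged. At the saddle point the reacting atoms O2, N3, C6, N5 and C9 form a ring of five atoms.

What is new in the product `C[C@@H:9]1[O:2][N:3]=[C:6](Br)[N:5]1C` is the ring closed by C6-N5 and O2-C9. The formal charges on N3 and O2 are gone, and C9 is now a stereocentre that bears O2, N5, its methyl group and its hydrogen.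

Geometries from B3LYP-D3(BJ)/def2-SVP; on them electronic energies in the gas phase, barriers from the separated molecules. -2.3 kcal/mol: by so much this step's barrier moves from M06-2X/def2-TZVP, 11.1 kcal/mol, to ωB97M-V/def2-TZVP, 8.8 kcal/mol. Eight of ten of the 50 steps of its class computed alike show a move between -3.4 kcal/mol and -1.6 kcal/mol, with a median of -2.6 kcal/mol: this step lies inside that span. For a next step of this class computed alike: add the class's median to the barrier at M06-2X/def2-TZVP and allow for 1.0 kcal/mol: in eight of ten or more of these steps the sum lay that near the barrier at ωB97M-V/def2-TZVP. For this step too the sum came within the allowance: 8.5 kcal/mol, 0.3 kcal/mol from its barrier at ωB97M-V/def2-TZVP; with nothing added the two barriers lie 2.3 kcal/mol apart; this step is one of the 50 steps counted.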